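Which bonds change in the step `C[CH:2]=[N+:7]=[N-:3].CC1(C)CC(C)(C)[C:1]1=[S:6]>>CC1(C)CC(C)(C)[C:1]12[N:3]=[N:7][C@@H:2](C)[S:6]2`, and what is its barrier? The ring of atoms in which the bonds change has five members at the saddle point: C2, N7, N3, C1 and S6. The step drawn here, read from left to right, is a 1,3-dipolar cycloaddition of a diazo compound to a thiocarbonyl group. The diazo compound carries one methyl group and one hydrogen at C2. C2 is double-bonded to N7, which bears the formal positive charge, and N7 is double-bonded to the terminal N3, which bears the formal negative charge. In the thiocarbonyl partner, C1 is double-bonded to S6 and belongs to a four-membered carbon ring; the two ring carbons beside C1 each carry two methyl groups, and a methylene group links them. Two bonds form: C2-S6 joins the diazo carbon to sulfur, and N3-C1 joins the terminal nitrogen to the thiocarbonyl carbon. C2-N7 drops to a single bond, and S6-C1 drops to a single bond. In the product, C1 bears S6 and N3 and is the spiro atom shared by the new ring and the four-membered ring. C2 bears S6, N7, its methyl group and its hydrogen, with the configuration as drawn, and N3 and N7 carry no formal charge. In this class two molecules meet at the saddle point; level, geometries and harmonic frequencies: B3LYP-D3(BJ)/def2-SVP; ideal gases, 298.15 K, 1 atm each; barriers count from the separated molecules. Three terms lead from the electronic barrier to the free energy of activation: zero-point energy, thermal enthalpy, and minus the temperature times the entropy, each as a change. This step's barrier goes from 2.1 kcal/mol in electronic energy to 17.0 kcal/mol in free energy: by +14.9 kcal/mol. By itself the entropy term is +14.3 kcal/mol: two molecules that moved freely are one unit at the saddle point, and that motion is now vibration. In the 44 steps counted for this class the median correction is +14.4 kcal/mol, four in five from +13.7 kcal/mol to +14.9 kcal/mol; this step's correction lies at the upper end of that range. Adding 14.4 kcal/mol to the electronic barrier of each of these steps gave the one in free energy to within 0.7 kcal/mol in at least four cases in five: the margin to keep. Here: 16.5 kcal/mol by the sum, 17.0 kcal/mol by the calculation: 0.5 kcal/mol apart, inside the margin.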